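Start with what stays the same in both reactions, and read it off the acetyl member, `CC(=O)[C@:7](C)([CH3:3])[Se@:5](C)=[O:9]>>CC(=O)[C:7](C)=[CH2:3].C[Se:5][OH:9]`, and the formyl member, `C[Se@@:5](=[O:9])[C@@:7](C)(C=O)[CH3:3]>>C[Se:5][OH:9].C[C:7](C=O)=[CH2:3]`. You see the same core twice. C7 carries Se5, and Se5 carries a methyl group and O9. C7 also carries a methyl group and C3, a further methyl carbon, and on C3 sits H3.

What has to happen? H3 moves from C3 to O9: H3-O9 forms, and H3-C3 breaks. C7-Se5 breaks as well. C3-C7 rises to a double bond, and Se5-O9 drops to a single bond. Count the atoms that take part, C3, H3, O9, Se5 and C7: at the transition state of each member they form a ring of five atoms, with the carbonyl group s-trans to the forming C3-C7 double bond.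

And what differs? Only the remaining group on C7: the acetyl group in one member, the formyl group in the other. That group sits directly on a reacting atom, the carbon that loses its bond to Se5.

You now have three open questions. How high is the barrier in each member? How far has each bond come at the transition state? Where does the step end?

Take the barrier. To fix the terms: barriers are counted from the reactant at its lowest located minimum; unless something else is named they are given in electronic energy, in the gas phase, at ωB97M-V/def2-TZVP//B3LYP-D3(BJ)/def2-SVP. In the calculation, going from the formyl member to the acetyl member raises the barrier in electronic energy above the reactant at its lowest located minimum at ωB97M-V/def2-TZVP//B3LYP-D3(BJ)/def2-SVP in the gas phase by 2.0 kcal/mol, from 22.6 kcal/mol to 24.6 kcal/mol.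

Now look at each transition state. One word on terms: by bond order is meant the Wiberg bond order in the IAO basis, by charge the IAO charge, at B3LYP-D3(BJ)/def2-SVP. The group stands on C7. The next bond to ask about is C7-Se5, and then come the two bonds at H3, H3-C3 and H3-O9. How far has each of them come in the two members? And what charge sits on H3, C3, C7, Se5 and O9? The two members are about the same in the share of its change in bond order that H3-O9 has made, the share of its change in bond order that H3-C3 has made, the share of its change in bond order that C7-Se5 has made, the charge on H3, the charge on C3, the charge on C7, the charge on Se5 and the charge on O9, all at the transition state.

Within one member, how do the two bonds at H3 compare? H3-C3 and H3-O9 are about equally far along at the transition state of the formyl member, and H3-C3 and H3-O9 are about equally far along at the transition state of the acetyl member.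

Where on the path does the saddle point stand? The transition state is central in both members.

Where does the step end, once the two molecules have separated? The reaction energy in electronic energy between the separate, relaxed molecules of the two sides at ωB97M-V/def2-TZVP//B3LYP-D3(BJ)/def2-SVP in the gas phase for the acetyl member, 2.6 kcal/mol, is higher than that for the formyl member, -1.2 kcal/mol.

And the barriers at the level of the geometries? The barrier in electronic energy above the reactant at its lowest located minimum at B3LYP-D3(BJ)/def2-SVP in the gas phase for the acetyl member, 15.8 kcal/mol, is higher than that for the formyl member, 13.3 kcal/mol.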